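`C[N+:3](O)([O-:8])[CH3:7]`

Which bonds between C7, N3 and O8 have to be made and broken in `C[N+:3](O)([O-:8])[CH3:7]>>C[N:3](O)[O:8][CH3:7]`, and what does the barrier of this step come to at two levels of calculation, within its class and for a next step of that class? A carbon-oxygen bond forms and a carbon-nitrogen bond breaks: this pattern the step shares with the other members of its class, steps that start from one molecule, all from a public data set, all recomputed alike. The class takes in which changing bonds share an atom and leaves out all else in a structure; in size the members go up to 10 non-hydrogen atoms. The reactant is one neutral molecule of five non-hydrogen atoms, built around N3. As drawn, N3 has four substituents: the methyl carbon C7, another methyl group, a hydroxy group and O8. N3 carries a formal positive charge. O8 is bonded to N3 alone and carries a formal negative charge, and the two charges cancel. C7 bears three hydrogens, and N3 is its one partner among the heavy atoms. C7-N3 breaks and C7-O8 forms, and C7 is the atom that these two bonds share. At the saddle point the reacting atoms C7, N3 and O8 form a ring of three atoms. What is new in the product, `[CH3:7][O:8][N:3](C)O`, is the C7-O8 bond: O8 now bears the methyl group, and N3 has three substituents, with neither atom carrying a formal charge. Gas phase, electronic energies, barriers from the minimum at the reactant end of the path; the geometries come from B3LYP-D3(BJ)/def2-SVP. This step's barrier reads 66.8 kcal/mol at B3LYP-D3(BJ)/def2-SVP and 66.3 kcal/mol at ωB97M-V/def2-TZVP, a move by -0.5 kcal/mol. In its class, 145 steps computed alike, the same change comes to +0.6 kcal/mol in the median and to between -2.4 kcal/mol and +2.8 kcal/mol in eight of ten: this step lies inside that span. A median move of +0.6 kcal/mol is less than the scatter around it: the allowance counts for more than the median; the barrier at ωB97M-V/def2-TZVP of a next step computed alike is estimated by its barrier at B3LYP-D3(BJ)/def2-SVP with the class's median added, give or take 3.0 kcal/mol: of the steps counted, eight of ten or more bear that out. Taken as it is, this step's barrier at B3LYP-D3(BJ)/def2-SVP misses the one at ωB97M-V/def2-TZVP by 0.5 kcal/mol; once the median is added the distance is 1.1 kcal/mol (the sum: 67.4 kcal/mol): within the allowance; here the barrier at B3LYP-D3(BJ)/def2-SVP taken as it is lies nearer than the sum. This step belongs to the 145 steps counted.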